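On the reactant side stand a furan that carries a methyl ester group on a ring carbon next to one of the two carbons flanking the ring oxygen, and a nitroso compound with a methyl group on nitrogen: `COC(=O)[c:5]1[cH:4][cH:2]o[cH:9]1.C[N:8]=[O:7]>>COC(=O)[C:5]1=[CH:4][C@@H:2]2O[C@H:9]1[O:7][N:8]2C`. As drawn, C2-N8 forms and C9-O7 forms, and the product is a bicycle bridged by the furan oxygen. The reacting atoms make a ring of six atoms at the exo transition state. In the calculation, the reactant end of the path is one complex in which the two partners lie side by side.

In the order reactant end of the path, transition state, product end, the bonds that change have these Wiberg orders (IAO basis, at B3LYP-D3(BJ)/def2-SVP): C2-N8 0.01, 0.65, 0.96; C9-O7 0.01, 0.36, 0.92; C4-C5 1.22, 1.58, 1.81; C2-C4 1.66, 1.17, 0.98; C5-C9 1.54, 1.19, 0.95; N8-O7 1.91, 1.33, 0.94. C2 is the unsubstituted carbon beside the furan oxygen, and C9 is the carbon between that oxygen and the ester-bearing C5; for the two bonds that they make, among the bonds that form or break the one furthest along at the transition state is C2-N8, which forms, at 67% of its change in bond order; the one least far along is C9-O7, which forms, at 39%. A synchronicity of 1 would mean that the bonds that form or break (C2-N8 and C9-O7) have all gone through the same share of their change in bond order at the transition state; it is 0.73, and the bonds that only change their order are not counted in it. C2-N8 makes up 74% of the stretching of the two forming bonds in the transition state's imaginary mode (427i cm-1): the largest share.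

Atom by atom, the IAO charge, at B3LYP-D3(BJ)/def2-SVP, in e at the reactant end of the path, the transition state, the product end: C2 0.01, 0.11, 0.16; C4 -0.18, -0.13, -0.11; C5 -0.10, -0.05, -0.07; C9 0.06, 0.11, 0.26; N8 0.08, -0.01, -0.10; O7 -0.23, -0.38, -0.33. O7 is the terminal oxygen of the nitroso group, joined as drawn to N8 alone by a double bond, and the largest shift toward negative charge among the labelled atoms on the way to the transition state is O7's: 0.15 e. Added up over the changing bonds that end at one atom, the Wiberg orders at the reactant end of the path, at the transition state and at the product end come to: O7 (C9-O7 and N8-O7): 1.92, 1.69, 1.86, lowest at the transition state. For the addition of the nitroso group across the furan carbons the calculation gives a barrier in electronic energy above the separated molecules at ωB97M-V/def2-TZVP//B3LYP-D3(BJ)/def2-SVP in the gas phase that comes to 23.7 kcal/mol.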